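In `CC[N+:1](=[CH2:6])[O-:4].C/[N:3]=[CH:7]/CC(F)F>>CC[N:1]1[CH2:6][N:3](C)[C@@H:7](CC(F)F)[O:4]1`, the bonds that have to be made are C6-N3 and O4-C7, and C6-N1 and N3-C7 each drop to a single bond. The step drawn here, read from left to right, is a 1,3-dipolar cycloaddition of a nitrone to an imine. The nitrone `CC[N+:1](=[CH2:6])[O-:4]` is a three-atom unit: C6, a methylene end, is doubly bonded to N1, and N1 is singly bonded to O4. N1 also bears an ethyl group and carries the formal positive charge, while O4 carries the formal negative charge. The imine `C/[N:3]=[CH:7]/CC(F)F` has its double bond between N3 and C7. N3 bears a methyl group. C7 bears one hydrogen and a side chain: a methylene group joined to a carbon with two fluorine atoms and one hydrogen. As drawn, the methyl group on N3 and the side chain on C7 stand on opposite sides of the double bond. Each molecule brings two reacting ends: C6 and O4 in the nitrone, N3 and C7 in the imine. C6 pairs with N3, and O4 pairs with C7. N1 keeps its ethyl group, and N1-O4 is drawn as a single bond on both sides of the arrow. No atom leaves either molecule. At the saddle point the reacting atoms form a ring of five atoms, and the transition state is endo. The product `CC[N:1]1[CH2:6][N:3](C)[C@@H:7](CC(F)F)[O:4]1` is a neutral five-membered ring, running N1, C6, N3, C7, O4, and its new bonds are C6-N3 and O4-C7. The formal charges are gone, N3 now bears three single bonds, and C7 is a stereocentre carrying N3, O4, the side chain and one hydrogen. The geometries come from B3LYP-D3(BJ)/def2-SVP; the barriers, electronic energies in the gas phase, count from the separated molecules. This step's barrier reads 2.8 kcal/mol at B3LYP-D3(BJ)/def2-SVP and 8.7 kcal/mol at B3LYP-D3(BJ)/def2-TZVP, a move by +5.9 kcal/mol. Its class, 56 steps computed alike, has a median of +5.1 kcal/mol for that change, with eight of ten from +4.1 kcal/mol to +6.5 kcal/mol: this step lies inside that span. In eight of ten or more of these steps the class's median, added to the barrier at B3LYP-D3(BJ)/def2-SVP, gave the barrier at B3LYP-D3(BJ)/def2-TZVP to within 1.4 kcal/mol: on a next step of the class computed alike allow for that much. For this step too the sum came within the allowance: 7.9 kcal/mol, 0.8 kcal/mol from its barrier at B3LYP-D3(BJ)/def2-TZVP; without the median added the miss is 5.9 kcal/mol; this step is itself among the 56 steps counted.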